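`CC(C)(C)[N:8]=[N+:6]=[N-:2].C1[CH:4]=[CH:7]1>>CC(C)(C)[N:8]1[N:6]=[N:2][C@@H:7]2C[C@H:4]12`

`C[Si](C)(C)C[N:8]=[N+:6]=[N-:2].C1[CH:4]=[CH:7]1>>C[Si](C)(C)C[N:8]1[N:6]=[N:2][C@H:7]2C[C@@H:4]12`

Read from left to right, both reactions drawn here are of one class: each is a 1,3-dipolar cycloaddition of an azide to an alkene.

One change separates the two structures: the group on N8. The tert-butyl member carries a tert-butyl group there, a central carbon bonded to N8 and to three methyl groups. The (trimethylsilyl)methyl member carries a methylene carbon bonded to N8 and to a silicon atom, and that silicon holds three methyl groups. Everything else is identical. Each organic azide is a chain of three nitrogens, N8, N6 and N2, with a formal plus charge on N6 and a formal minus charge on N2. The partner is cyclopropene in both: a three-membered ring with the double bond C4-C7 and one methylene carbon opposite it. Two bonds form, N8-C4 and N2-C7. No bond breaks as drawn. N8-N6 drops to a single bond, and C4-C7 drops to a single bond. Note for later: the changed group sits directly on N8, an atom that gains a bond. Each product is a bicycle: a five-membered ring of N8, N6, N2, C7 and C4, fused along C4-C7 to the three-membered ring of the cyclopropene, with the group still on N8.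

Each structure is the one optimised at B3LYP-D3(BJ)/def2-SVP, whatever the level of its energy; a gap is called only where it is larger than 1.0 kcal/mol; all barriers here are electronic energies in the gas phase; the zero of both barriers is the separated molecules.

At M06-2X/def2-TZVP the barrier is 16.7 kcal/mol for the tert-butyl member and 14.4 kcal/mol for the (trimethylsilyl)methyl member; the (trimethylsilyl)methyl member's is the lower by 2.3 kcal/mol.

For the tert-butyl member the barrier at ωB97M-V/def2-TZVP is 14.6 kcal/mol, for the (trimethylsilyl)methyl member it is 12.4 kcal/mol, a gap of 2.2 kcal/mol with the (trimethylsilyl)methyl member as the lower.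

The change from M06-2X/def2-TZVP to ωB97M-V/def2-TZVP moves the tert-butyl member's barrier by -2.1 kcal/mol and the (trimethylsilyl)methyl member's by -2.0 kcal/mol; taken as the (trimethylsilyl)methyl member's barrier less the tert-butyl member's, the gap is -2.3 kcal/mol at M06-2X/def2-TZVP and -2.2 kcal/mol at ωB97M-V/def2-TZVP, a move of 0.1 kcal/mol.

Over 648 counted pairs, made of 640 reactions of this class, 2.3 kcal/mol is the median size of a barrier's move and 0.2 kcal/mol that of a gap's; eight of ten gaps move by 0.4 kcal/mol or less; where the gap is called at M06-2X/def2-TZVP, in 374 pairs, the order holds at ωB97M-V/def2-TZVP in 353, turns in none and is too close to call in 21; this pair is one of those counted.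

When a further pair of the class is taken up, the estimate of the gap at ωB97M-V/def2-TZVP is the gap at M06-2X/def2-TZVP, to within 0.4 kcal/mol in eight cases of ten; the barriers themselves move at least twice as far: 2.3 kcal/mol in the median against 0.2 kcal/mol; these numbers are on the change of level alone, not on how true either level is.

This pair's own move of the gap, 0.1 kcal/mol, lies within the 0.4 kcal/mol that covers eight cases of ten; the pair's order holds: the (trimethylsilyl)methyl member has the lower barrier at M06-2X/def2-TZVP and at ωB97M-V/def2-TZVP.

How often such an estimate holds was counted on some computed cases of the class; for further cases it may hold less often.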